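`FC(F)(F)[C:5]#[N+:6][S-:8].N#CC/[N:2]=[CH:4]/c1ccccc1`

A trifluoromethyl group sits on C5 of the nitrile sulfide `FC(F)(F)[C:5]#[N+:6][S-:8]`, in which C5 is triple-bonded to N6; N6 bears a formal positive charge and S8 a formal negative charge. The imine `N#CC/[N:2]=[CH:4]/c1ccccc1` has a double bond N2-C4, with a cyanomethyl group on N2 and a phenyl group and one hydrogen on C4. The product `N#CC[N:2]1[C:5](C(F)(F)F)=[N:6][S:8][C@H:4]1c1ccccc1` is a single molecule with a five-membered ring. The whole step is drawn as `FC(F)(F)[C:5]#[N+:6][S-:8].N#CC/[N:2]=[CH:4]/c1ccccc1>>N#CC[N:2]1[C:5](C(F)(F)F)=[N:6][S:8][C@H:4]1c1ccccc1`.

The step drawn here, read from left to right, is a 1,3-dipolar cycloaddition of a nitrile sulfide to an imine.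

Two bonds form, each joining one molecule to the other. C5-N2 links the carbon of the nitrile sulfide to the imine nitrogen, and S8-C4 links its sulfur to the imine carbon. N2-C4 drops to a single bond. C5-N6, drawn triple on the left, is drawn double on the right. The three atoms C5, N6 and S8 and the two atoms N2 and C4 make up the new ring, which runs N2, C5, N6, S8, C4 and closes back on N2. The formal charges on N6 and S8 are absent from the product. C4 now carries four different substituents and is a stereocentre, drawn as one enantiomer.

Throughout this class two molecules become one; everything here is at B3LYP-D3(BJ)/def2-SVP in the gas phase, the geometries and harmonic frequencies too; the two reaction energies told here are taken between the separate, relaxed molecules of the two sides, as the product side's energy less the reactant side's. This step's reaction energy is -47.4 kcal/mol in electronic energy and -44.0 kcal/mol with zero-point energy: a correction of +3.4 kcal/mol. Zero-point energy is what vibrations hold even at absolute zero; two molecules end as one, so free motion has turned into further vibrations, and the product side holds more zero-point energy. Over all 22,029 computed steps in which two molecules become one, whatever their class, none larger than 28 non-hydrogen atoms, +4.5 kcal/mol is the median correction, and from +3.4 kcal/mol to +5.6 kcal/mol lie four in five; a step of an unknown class can go by this: add 4.5 kcal/mol to its electronic reaction energy, give or take 1.1 kcal/mol. That margin comes from the classes counted, most of them cycloadditions, and holds less often outside them. In this class by itself 69 steps are counted: a median correction of +3.9 kcal/mol, with four in five from +3.4 kcal/mol to +4.7 kcal/mol; this step lies at the lower end of that range. The class's rule gives a further step's reaction energy with zero-point energy as its electronic reaction energy plus 3.9 kcal/mol, give or take 0.8 kcal/mol (how far that range reaches from its median); it is the correction's spread that the margin measures: how accurate the reaction energy is at this level is another matter. For this step the coarser estimate is -42.9 kcal/mol, the computed value -44.0 kcal/mol: 1.1 kcal/mol away, inside the coarser rule's margin of 1.1 kcal/mol. By the class's rule the estimate is -47.4 kcal/mol plus 3.9 kcal/mol, or -43.5 kcal/mol: a gap of 0.5 kcal/mol to the computed -44.0 kcal/mol, inside that rule's margin of 0.8 kcal/mol; on this step the class's rule is the closer of the two.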